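`CCC(=O)/[CH:7]=[CH:8]/[CH2:4][SiH2:5]C`

Notes to self on this one. Si5-C7 has to form and Si5-C4 has to break in `CCC(=O)/[CH:7]=[CH:8]/[CH2:4][SiH2:5]C>>CCC(=O)[C@H:7]([CH:8]=[CH2:4])[SiH2:5]C`. The step drawn here, read from left to right, is a 1,3-silyl shift of an allylsilane.

Reading the drawing, left side: Si5 carries a methyl group and two hydrogens and is bonded to the methylene carbon C4. C4 is joined to C8, C8 is double-bonded to C7, and C7 carries the carbonyl group, whose other side ends in an ethyl group. Right side: Si5 still has its methyl group and its two hydrogens, and its fourth bond now goes to C7. C7 holds Si5, the carbonyl carbon, C8 and one hydrogen, and the drawing marks it as a stereocentre. C4-C8 rises to a double bond and C8-C7 drops to a single bond, which leaves a terminal vinyl group on C7. So silicon moves from one end of the three-carbon unit C4, C8, C7 to the other end. No hydrogen moves in the drawing: C4 has two on both sides, C8 has one and C7 has one. The oxygen stays double-bonded to the carbonyl carbon on both sides, and the ethyl group is untouched.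

Ground rules for the numbers: the level is B3LYP-D3(BJ)/def2-SVP in the gas phase, the energies are given in electronic energy and a barrier is counted from the minimum at the reactant end of the path, unless something else is named. Charges are IAO charges and bond orders are Wiberg bond orders in the IAO basis.

Watch Si5 with its two carbons, C7 and C4. The point at 2% of the stretch of the path in which the bonds change has an electronic energy at B3LYP-D3(BJ)/def2-SVP in the gas phase of 17.9 kcal/mol above the minimum at the reactant end of the path, with 2.99 Å for Si5-C7 (bond order 0.03), 1.95 Å for Si5-C4 (0.78).

Two silicon-carbon bonds are in play, Si5-C4 and Si5-C7. Do they change together or one after the other? Along the path Si5-C4 changes before Si5-C7. Placed on the path, Si5-C4 is half changed at 40% of the stretch of the path in which the bonds change, and Si5-C7 is half changed at 72% of that stretch.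

Where does the transition state lie? The transition state lies at 58% of that stretch. Judged by how far the bond changes have come at the transition state, 52% on average (under 40% early, over 60% late), the transition state is central; the per cent of the stretch says where it lies on the way, which is another measure. Which of the two bonds has come further there? Si5-C4 is further along than Si5-C7 at the transition state.

How high is that saddle point? The climb comes out as a barrier that comes to 41.7 kcal/mol in electronic energy above the minimum at the reactant end of the path at B3LYP-D3(BJ)/def2-SVP in the gas phase. Beside it stands a barrier that comes to 40.7 kcal/mol in electronic energy above the minimum at the reactant end of the path at ωB97M-V/def2-TZVP//B3LYP-D3(BJ)/def2-SVP in the gas phase. The path runs in one stage.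

Now look at Si5-C7 and Si5-C4 again. The point at 76% of the stretch of the path in which the bonds change has an electronic energy at B3LYP-D3(BJ)/def2-SVP in the gas phase of 36.9 kcal/mol above the minimum at the reactant end of the path, with 2.18 Å for Si5-C7 (bond order 0.48), 2.63 Å for Si5-C4 (0.08). At 76% of that stretch the path is not yet at its end: the energy there lies 34.5 kcal/mol above the minimum at the product end of the path. The step has a reaction energy that comes to 2.4 kcal/mol in electronic energy between the minima at the two ends of the path at B3LYP-D3(BJ)/def2-SVP in the gas phase.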